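Here is the reaction as drawn: `C(C(=O)Nc1ccc(Cl)cc1)C[N:5]1C[C@H](CCC1)C.C[CH2:1][Br:2]>>C[C@H]1CCC[N@@+:5](CCC(=O)Nc2ccc(Cl)cc2)([CH2:1]C)C1.[Br-:2]`. I look at the two reacting atoms before anything else. N5 is a ring nitrogen with three carbons on it: two ring methylene groups and the head of a side chain. That chain runs through two methylene groups to a carbonyl, and the amide nitrogen beyond it carries a para-chlorophenyl ring. The ring methyl group stands on the carbon next to one of those ring methylene groups, one atom removed from N5. C1 is the methylene carbon of the bromoethane, and it holds a methyl group and Br2. Between the two sides, N5-C1 forms and C1-Br2 breaks. In the product N5 carries four carbons and a formal positive charge, and bromide is the counterion.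

The step is an SN2 attack on an alkyl halide by a tertiary amine.

How high is this step? Does the figure change with the kind of energy quoted? Does it change with the zero of the count?

For a first figure, take one convention: the zero is the separated molecules, with gas-phase electronic energy, where nothing else is named. The origin of both energies and geometries is a neural network potential, OrbMol v2. The calculation puts the saddle point at a 19.1 kcal/mol barrier, in electronic energy, above the separated molecules. The path began from a single starting conformer.

The low-mode treatment after Grimme gives each vibration an entropy between that of a harmonic oscillator and that of a free rotor, closer to the rotor the softer the vibration, while zero-point energy and enthalpy stay harmonic. With that treatment the same saddle point stands at a 34.0 kcal/mol barrier, in free energy (low modes after Grimme, 298 K, 1 atm), above the separate molecules. Put as a shift, in free energy, the barrier counted from the separate molecules lies 14.9 kcal/mol higher than in electronic energy.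

Next, the zero. The two reactants offer a second one for this saddle point, and with it the calculation gives a 27.7 kcal/mol barrier, in electronic energy, above the two partners' complex. The electronic barrier is 8.6 kcal/mol higher from the two partners' complex than from the isolated molecules. The free-energy counterpart is a 29.6 kcal/mol barrier, in free energy, above the complex of the two partners. The potential approximates ωB97M-V with def2-TZVPD.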